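Two new bonds have to be made in `Clc1ccccc1[N:5]=[N+:9]=[N-:7].CO/[CH:6]=[CH:3]/C>>CO[C@@H:6]1[N:5](c2ccccc2Cl)[N:9]=[N:7][C@H:3]1C`: N5-C6 and N7-C3. N5 is the azide nitrogen that carries the chlorophenyl group, and N7 is the terminal nitrogen of the azide. C6 is the alkene carbon with the methoxy group, and C3 is the alkene carbon with the methyl group. No bond is broken outright as drawn. C6-C3 drops to a single bond. N5-N9 drops to a single bond as well, and the product shows N9 doubly bonded to N7.

As drawn, from left to right, this step is a 1,3-dipolar cycloaddition of an azide to an alkene.

The drawing fixes which end meets which carbon: N5 goes to C6, and N7 goes to C3. Two questions stand open. How high is the saddle point between these structures, and how far does that barrier differ from level to level?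

Where do the structures come from? The saddle point and the minima on both sides were optimised at B3LYP-D3(BJ)/def2-SVP, and at the saddle point the reacting atoms form a ring of five atoms. Every other level named below is a single point on those structures.

How high is the saddle point at the level of its own geometry? What follows is electronic energy at B3LYP-D3(BJ)/def2-SVP in the gas phase, with each barrier counted from the separated molecules, wherever nothing else is named. The calculation gives an 11.6 kcal/mol barrier above the separated molecules, in electronic energy at B3LYP-D3(BJ)/def2-SVP in the gas phase.

What do the single points give for the same saddle point and the same minima? The first of them puts the step at a 20.6 kcal/mol barrier above the separated molecules, in electronic energy at M06-2X/def2-TZVP//B3LYP-D3(BJ)/def2-SVP in the gas phase. The second comes out at a 19.5 kcal/mol barrier above the separated molecules, in electronic energy at ωB97X-D/def2-TZVP//B3LYP-D3(BJ)/def2-SVP in the gas phase.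

What of the whole reaction, from the separated reactants to `CO[C@H]1[C@H](C)N=NN1c1ccccc1Cl`? The relaxed minima give a -29.7 kcal/mol reaction energy between the separate, relaxed molecules of the two sides, in electronic energy at B3LYP-D3(BJ)/def2-SVP in the gas phase. With the first single point comes a -30.7 kcal/mol reaction energy between the separate, relaxed molecules of the two sides, in electronic energy at M06-2X/def2-TZVP//B3LYP-D3(BJ)/def2-SVP in the gas phase. With the second comes a -31.7 kcal/mol reaction energy between the separate, relaxed molecules of the two sides, in electronic energy at ωB97X-D/def2-TZVP//B3LYP-D3(BJ)/def2-SVP in the gas phase.

How large is the shift of the barrier at each single point, set against the geometry's own level? Taking the levels in the same order, in electronic energy in the gas phase, the change from B3LYP-D3(BJ)/def2-SVP to M06-2X/def2-TZVP//B3LYP-D3(BJ)/def2-SVP raises the barrier, counted from the separated molecules, by 9.0 kcal/mol. For the second single point, in electronic energy in the gas phase, the change from B3LYP-D3(BJ)/def2-SVP to ωB97X-D/def2-TZVP//B3LYP-D3(BJ)/def2-SVP raises the barrier, counted from the separated molecules, by 7.9 kcal/mol.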